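Start with what is drawn, and look at what sits around the reacting atoms. The first partner is `O[CH:5]=[O:8]`. Its carbon C5 carries a hydroxyl group and one hydrogen, and it is doubly bonded to O8. The second partner is `N=[C:10]=[N:4][NH:6][NH2:1]`. Here C10 stands between two doubly bonded nitrogens: an imine nitrogen at the end of the chain on one side, N4 on the other. N4 is singly bonded to N6, and N6 bears the hydrogen H6 and the amino nitrogen N1.

Now compare with the product, `[H]/N=[C:10](/[N:4]=[N:6]\[NH2:1])[CH:5](O)[OH:8]`. C5-C10 forms. O8-H6 forms. N6-H6 breaks. In the drawing, C10-N4 drops to a single bond, N4-N6 rises to a double bond, and C5-O8 drops to a single bond. Which atoms make up the ring at the transition state? C5, O8, H6, N6, N4 and C10, six atoms.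

What would you say from the structures alone? A forecaster who saw no number reasoned that both carbons are electrophilic at the start, so that the carbon-carbon bond could not form on its own. It reasoned that the moving hydrogen would make C5 more positive, and that the charge left on N6 would be passed through N4 to C10. The forecaster therefore expected the N-H bond to change ahead of the carbon-carbon bond, on a path in two stages over a single saddle point. The forecaster thought that removing a hydrogen from nitrogen and reaching the cyclic arrangement would be costly. It expected the transition state to be central, since the hydrogen would be on its way while the carbon-carbon bond would still be forming.

Two conventions before we walk the path. For the energies, the level is B3LYP-D3(BJ)/def2-SVP in the gas phase and the energies are given in electronic energy, unless something else is named; a barrier is counted from the complex of the two partners. For the bonds, by bond order is meant the Wiberg bond order in the IAO basis.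

Where do the atoms stand at the reactant end of the stretch? Keep your eye on H6 and on the distance between the two carbons: at 2% of the stretch of the path in which the bonds change the electronic energy at B3LYP-D3(BJ)/def2-SVP in the gas phase is 31.7 kcal/mol above the complex of the two partners, with C5-C10 at 2.35 Å (bond order 0.09), O8-H6 at 1.70 Å (0.08), N6-H6 at 1.04 Å (0.80).

How high is the top? The path passes over a 49.0 kcal/mol barrier in electronic energy above the complex of the two partners at B3LYP-D3(BJ)/def2-SVP in the gas phase. On the same geometries the second level gives a 53.7 kcal/mol barrier in electronic energy above the complex of the two partners at ωB97M-V/def2-TZVP//B3LYP-D3(BJ)/def2-SVP in the gas phase. On the height, the blind forecast of 34.0 kcal/mol for the barrier in electronic energy above the complex of the two partners at B3LYP-D3(BJ)/def2-SVP in the gas phase came out 15.0 kcal/mol too low.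

Where does that top lie along the stretch? The transition state lies at 36% of the stretch of the path in which the bonds change. The blind forecast that the transition state would be central holds: judged by how far the bond changes have come, the transition state is central.

Now go past the top and ask again where H6 sits and how close the carbons have come: at 52% of the stretch of the path in which the bonds change the electronic energy at B3LYP-D3(BJ)/def2-SVP in the gas phase is 43.4 kcal/mol above the complex of the two partners, with C5-C10 at 2.01 Å (bond order 0.55), O8-H6 at 1.00 Å (0.70), N6-H6 at 1.56 Å (0.17).

Do the changes fall into separate phases? As for the shape of the path, the blind forecast that the path would run in two stages does not hold: along the path the bonds change in one stage.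

That leaves the sequence of the two bonds: the forecast that N6-H6 would change before C5-C10 along the path has the numbers leaning in its favour: the bond orders past the top put N6-H6 ahead, though it does not lead by enough on every measure for a firm call.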